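`c1ccc(C[N:8]=[N+:3]=[N-:6])cc1.COC[CH:5]=[CH2:9]>>COC[C@H:5]1[N:6]=[N:3][N:8](Cc2ccccc2)[CH2:9]1`

`CC(C)(C)[N:8]=[N+:3]=[N-:6].COC[CH:5]=[CH2:9]>>COC[C@H:5]1[N:6]=[N:3][N:8](C(C)(C)C)[CH2:9]1`

Each of the two reactions drawn here, read from left to right, is a 1,3-dipolar cycloaddition of an azide to an alkene.

What stays the same in the benzyl member and the tert-butyl member is the alkene, allyl methyl ether, and the three-nitrogen chain of the azide. In the alkene, C9 is the terminal methylene carbon and C5 is the inner carbon, which bears a methoxymethyl group. In the azide, N8 carries the organic group, N3 is the central nitrogen with a formal positive charge, and N6 is the terminal nitrogen with a formal negative charge. In both members, two new bonds form: N8-C9 joins one end of the azide chain to the methylene carbon, and N6-C5 joins the other end to the inner carbon. C9-C5 drops to a single bond, and N8-N3 drops to a single bond. Every atom of the two reactants stays in the product. The one group that is changed sits directly on N8, an atom that gains a bond: the benzyl member has a methylene carbon bearing a phenyl ring attached there, and the tert-butyl member has a quaternary carbon bearing three methyl groups attached there. Each product is a neutral triazoline, a ring of five atoms running N8, N3, N6, C5, C9, with a double bond between N3 and N6. The ring carbon C5 carries the methoxymethyl group and a hydrogen, and C9 is a ring methylene.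

One set of geometries, from B3LYP-D3(BJ)/def2-SVP, serves both levels; every barrier below is an electronic energy in the gas phase; at 1.0 kcal/mol or less a gap counts as too close to call; for either member a barrier is the height above the separated molecules.

The barriers at B3LYP/def2-SVP are 18.2 kcal/mol for the benzyl member and 21.7 kcal/mol for the tert-butyl member; between the two lies a gap of 3.5 kcal/mol, the benzyl member being the lower.

At B3LYP-D3(BJ)/def2-SVP the calculation gives 10.1 kcal/mol for the benzyl member and 14.3 kcal/mol for the tert-butyl member; between the two lies a gap of 4.2 kcal/mol, the benzyl member being the lower.

With the change of level the benzyl member's barrier moves by -8.1 kcal/mol and the tert-butyl member's by -7.4 kcal/mol; the tert-butyl member's barrier less the benzyl member's makes a gap of +3.5 kcal/mol before the change and of +4.2 kcal/mol after, a move of 0.7 kcal/mol.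

For the 490 pairs counted in this class, which 505 reactions make up, by size, the median move is 7.5 kcal/mol for a barrier and 0.6 kcal/mol for a gap, and eight gaps of ten move by 1.3 kcal/mol or less; of the 267 pairs whose gap is called at B3LYP/def2-SVP, the order at B3LYP-D3(BJ)/def2-SVP is the same in 218, the reverse in 1 and too close to call in 48; this pair is one of those counted.

With a further pair of the class in view, the gap at B3LYP-D3(BJ)/def2-SVP is usually found within 1.3 kcal/mol of the gap at B3LYP/def2-SVP; a barrier by itself moves by 7.5 kcal/mol in the median, at least twice as far as a gap (0.6 kcal/mol); how true either level is lies outside these numbers.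

This pair's own move of the gap, 0.7 kcal/mol, lies within the 1.3 kcal/mol that covers eight cases of ten; the order of the two holds, with the benzyl member the lower at B3LYP/def2-SVP as at B3LYP-D3(BJ)/def2-SVP.

How often such an estimate holds was counted on some computed cases of the class; for further cases it may hold less often.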